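`C[n:9]1[n:4][n:5][c:1](C(F)(F)F)[n:6]1>>C[N-:9][N+:6]#[C:1]C(F)(F)F.[N:4]#[N:5]`

`C[n:9]1[n:4][n:5][c:1](-c2ccc(Cl)cc2)[n:6]1>>C[N-:9][N+:6]#[C:1]c1ccc(Cl)cc1.[N:4]#[N:5]`

The pair shown is made of two reactions of a single class: each time, from left to right as drawn, a loss of dinitrogen from a 2-substituted tetrazole to a nitrile imine.

The single change between the two structures is the group on C1: a trifluoromethyl group in the trifluoromethyl member, a 4-chlorophenyl group in the 4-chlorophenyl member. On the left-hand side of each reaction stands one molecule, a five-membered ring made of C1 and the four nitrogen atoms N9, N4, N5 and N6, with a methyl group on N9. On the right-hand side stand two molecules. One is dinitrogen, made of N4 and N5. The other is an open chain running from C1 through N6 to N9, with the varied group on C1 and the methyl group on N9. The bond changes read alike for both members. C1-N5 breaks and N9-N4 breaks, and the ring is open. The right-hand side joins no new pair of atoms. It does have two triple bonds as drawn, N4-N5 and C1-N6, and two formal charges, plus on N6 and minus on N9. The varied group sits directly on C1 on both sides. C1 is an atom whose bonds change: on the left it is bonded to N5 and N6, and on the right it is the carbon end of the C1-N6 triple bond.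

Structures are not part of the comparison: reactants and products are those of B3LYP-D3(BJ)/def2-SVP, and so are the harmonic frequencies; for both members the reaction energy is taken between the separate, relaxed molecules of the two sides, right-hand side less left-hand side; what is compared throughout is the reaction energy at B3LYP-D3(BJ)/def2-SVP in the gas phase; lower means further towards the negative; at 1.0 kcal/mol or less apart, two reaction energies are too close to call; the conditions behind a free energy are an ideal gas at 1 atm for each molecule, and 298.15 K; where one molecule becomes two, vibration is traded for the free motion of a further molecule, and the entropy so gained puts the reaction energy in free energy below the electronic one.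

The trifluoromethyl member has a reaction energy of 26.4 kcal/mol in electronic energy, the 4-chlorophenyl member one of 28.4 kcal/mol: the trifluoromethyl member is lower in reaction energy by 2.0 kcal/mol.

Taken in free energy, the reaction energy is 8.8 kcal/mol in the trifluoromethyl member's case and 11.2 kcal/mol in the 4-chlorophenyl member's; the difference comes to 2.4 kcal/mol, and the lower value belongs to the trifluoromethyl member.

On paper, the 4-chlorophenyl member's reaction forwards and the trifluoromethyl member's backwards add up to an exchange, whose energy is the 4-chlorophenyl member's reaction energy less the trifluoromethyl member's.

The step from electronic energy to free energy changes the reaction energy of the trifluoromethyl member by -17.6 kcal/mol and that of the 4-chlorophenyl member by -17.2 kcal/mol; the difference between the two changes by 0.4 kcal/mol, from +2.0 kcal/mol to +2.4 kcal/mol.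

Within the class (46 counted pairs from 46 reactions), a pair's difference changes by a median of 0.3 kcal/mol, against 16.2 kcal/mol for a reaction energy alone, both as sizes; in eight pairs out of ten the change is 0.9 kcal/mol or less; 29 pairs can be ranked in electronic energy, and in free energy the ranking is unchanged in 23, reversed in none and lost, as too close, in 6; the pairs counted for the class include this pair.

If a pair is a new one of this class, the difference in electronic energy serves as the estimate in free energy, to within 0.9 kcal/mol eight times out of ten; of the 29 ranked pairs the ranking survives in 23; for a single reaction energy the median shift is 16.2 kcal/mol: at least twice a difference's 0.3 kcal/mol; what is measured is the change of the kind of energy, not the error of the harmonic treatment.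

Held against that rule, this pair's difference changes by 0.4 kcal/mol, within the rule's 0.9 kcal/mol; and the trifluoromethyl member keeps the lower reaction energy from electronic energy to free energy.

How often such an estimate holds was counted on some computed cases of the class; for further cases it may hold less often.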